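The forecaster could see the two drawn structures, the bonds that change, the level of theory and the medium, and no number from the calculation. The reactant is `NC(=O)O/C=C/O`, with labels `O=[C:2](O/[CH:4]=[CH:1]/O)[NH2:9]`; the product is `[NH2:9][C@@H:1](O)[C@@H:4]1O[C:2]1=O`. In the reactant the carbonyl carbon C2 bears the amino nitrogen N9 and is joined through an oxygen atom to C4, and C4 is double-bonded to C1, which bears a hydroxyl group. In the product C2, the bridging oxygen and C4 make up a ring of three atoms, and N9 sits on C1 next to the hydroxyl group. Reading the two drawings against each other, C2-C4 forms, N9-C1 forms and C2-N9 breaks, and C4-C1 drops to a single bond.

The forecaster reasoned that the small lactone ring of the product and the lost conjugation of the reactant should make the step costly in energy. It reasoned that a transition state on such a climb should lie late, with the new bonds developed. The forecaster pictured a compact, distorted arrangement of the reacting atoms and therefore expected a large barrier. For the geometry the forecaster argued that C2-N9 should already be stretched at a late saddle point, while N9-C1 was expected to be engaged but still beyond a normal single bond.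

Geometry comes before energy. At the saddle point the reacting atoms C2, C4, C1 and N9 form a ring of four atoms, and the optimised structure is marked by a single imaginary frequency of 550i cm-1. Within that motion, of the stretching of the three forming and breaking bonds in the imaginary mode, N9-C1 makes up 72%. The migrating nitrogen is located by its two distances. On the receiving side the optimised structure has an N9-C1 distance of 1.99 Å at the transition state, set against an N9-C1 distance of 1.43 Å at the product end of the path. The blind forecast of 1.90 Å for N9-C1 at the transition state was 0.09 Å too short, which counts as a hit. On the side that the nitrogen leaves, the calculation finds a C2-N9 distance of 1.55 Å, starting from a C2-N9 distance of 1.36 Å at the reactant end of the path. For this distance, the blind forecast of 2.00 Å for C2-N9 at the transition state was 0.45 Å too long. The ring-closing contact shows a C2-C4 distance of 1.60 Å.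

How far each bond has come is a matter of bond orders, and a convention is needed: bond orders are Wiberg bond orders in the IAO basis and charges are IAO charges, at B3LYP-D3(BJ)/def2-SVP. For the ring closure, C2-C4 has covered 69% of the way to its product bond order at the transition state. For the new bond to nitrogen, N9-C1 has covered 42% of the way to its product bond order, and for the bond that nitrogen gives up, C2-N9 has covered 33% of the way to its product bond order. The former double bond appears as C4-C1 with a bond order of 1.12. In sequence, along the path C2-C4 changes before C2-N9, and the path runs in one stage. On average the three forming and breaking bonds stand at 48% of their change in bond order at the transition state. On the place of the saddle point along the path, the blind forecast that the transition state would be late does not hold: the saddle point is central.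

What remains is the height of the climb. The convention for energies: unless something else is named, an energy here is an electronic energy at ωB97M-V/def2-TZVP on geometries from B3LYP-D3(BJ)/def2-SVP in the gas phase, and a barrier is counted from the minimum at the reactant end of the path. The product end of the path is reached with a reaction energy in electronic energy between the minima at the two ends of the path at ωB97M-V/def2-TZVP//B3LYP-D3(BJ)/def2-SVP in the gas phase that comes to 25.0 kcal/mol. Three functionals were applied to the same structures: on the geometries optimised at B3LYP-D3(BJ)/def2-SVP, the saddle point's and those of the minima on both sides, the barrier in electronic energy above the minimum at the reactant end of the path in the gas phase comes to 76.6 kcal/mol at B3LYP-D3(BJ)/def2-SVP, 76.8 kcal/mol at M06-2X/def2-TZVP and 75.4 kcal/mol at ωB97M-V/def2-TZVP. As to that height, the blind forecast of 58.0 kcal/mol for the barrier in electronic energy above the minimum at the reactant end of the path at ωB97M-V/def2-TZVP//B3LYP-D3(BJ)/def2-SVP in the gas phase was 17.4 kcal/mol too low.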